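Bonds to make in `Cl[C:7]#[N+:4][O-:5].COC(=O)[C:3](F)=[CH2:1]>>COC(=O)[C@:3]1(F)[C:7](Cl)=[N:4][O:5][CH2:1]1`: C7-C3 and O5-C1, two new bonds, and none marked to break outright. No atom leaves either partner. C7-N4 drops from a triple to a double bond, and C3-C1 drops to a single bond.

As drawn, from left to right, this step is a 1,3-dipolar cycloaddition of a nitrile oxide to an alkene.

Now the partners, atom by atom, as a note to self. The nitrile oxide is `Cl[C:7]#[N+:4][O-:5]`. Its reacting chain runs C7, N4, O5, with a formal plus on N4 and a formal minus on O5. C7 carries a chlorine and has no hydrogen. The alkene is `COC(=O)[C:3](F)=[CH2:1]`. Its two ends are different: C1 is a methylene end with two hydrogens and nothing else, while C3 carries a fluorine and the methyl ester group, joined through the ester's carbonyl carbon.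

Which end goes where is fixed by the drawing: C7 meets the substituted carbon C3, and O5 meets the methylene end C1. The product is `COC(=O)[C@:3]1(F)[C:7](Cl)=[N:4][O:5][CH2:1]1`, a five-membered ring that runs C3, C7, N4, O5, C1 and back to C3. It has no formal charges left. N4 and O5 stay joined to each other inside the ring, and the double bond of the ring lies between C7 and N4.

Neighbour count, for keeping track: C3 goes from three neighbours to four, and it is drawn as a stereocentre in the product, bearing the fluorine, the ester group, C7 and C1. C7 goes from two neighbours to three and keeps its chlorine. O5 goes from one neighbour to two. C1 keeps its two hydrogens and now sits between O5 and C3. So in the product the chlorine-bearing carbon stands right next to the carbon with the fluorine and the ester group, and the methylene group stands next to the ring oxygen. The ester group itself has no bond on the list of changes.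

At the saddle point the reacting atoms C7, N4, O5, C1 and C3 form a ring of five atoms.

Energies are electronic, at B3LYP-D3(BJ)/def2-SVP in the gas phase, counted from the complex of the two partners; how far a bond has come means the share made of its change in Wiberg bond order between the path's two ends.

The step has a barrier of 11.4 kcal/mol and a reaction energy of -42.1 kcal/mol.

At the saddle point C7-C3 measures 2.27 Å (bond order 0.24) and O5-C1 measures 2.23 Å (bond order 0.26).

There the two forming bonds have come 26% of their way on the mean; in its class, 1,461 steps computed alike, the median is 26% and eight of ten lie between 21% and 31%: this step lies inside that span.

Up to a reaction energy of -34.6 kcal/mol, their median, these steps make up the more downhill half, with saddle points at a median of 24%; the other half at 29%: in this class the bonds have come less far at the saddle points of the more downhill steps; this step is of the more downhill half.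

Three classes, computed alike and ordered by their median reaction energies, each with that median and, behind it, the median of how far the bonds have come at its saddle points: this step's class, 1,461 steps: -34.6 kcal/mol, 26%; a 1,3-dipolar cycloaddition of a nitrone to an alkene, 415 steps: -20.9 kcal/mol, 39%; an azide-tetrazole ring closure, 382 steps: +0.9 kcal/mol, 36%.

Eight of ten or more of the steps of this step's class keep within 5 points of its median; allow for as much on a next step of the class; less far the more downhill that next step is. For steps of this kind the more reliable ωB97M-V/def2-TZVP puts the reaction energy about 10 kcal/mol lower than B3LYP-D3(BJ)/def2-SVP does, which would make it about -52 kcal/mol for this step. At ωB97M-V/def2-TZVP the median reaction energy for this step's class would be about -45 kcal/mol in place of -34.6 kcal/mol. At ωB97M-V/def2-TZVP the median reaction energy for the azide-tetrazole ring closure would be about -5 kcal/mol in place of +0.9 kcal/mol, so over half of the steps counted for it are downhill, not uphill.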